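Student: In `C[O:6][C@H:8](N)[C:3](C)(O)[OH:2]>>C[O:6][C@@:3](C)(O)[C@H:8](N)[OH:2]`, what has to happen at the reacting atoms, and what does the step's barrier come to in two kinds of calculation, also for a next step of its kind?

Tutor: The bonds to be made are C3-O6 and C8-O2; the bonds to be broken are C3-O2 and C8-O6. The steps of one class all share one pattern of changing bonds between the same elements; in this step two carbon-oxygen bonds form and two carbon-oxygen bonds break; the members are steps that start from one molecule, taken from two public data sets and computed anew. In the steps of one class the same bonds change and the same ones share an atom; the members have at most 9 non-hydrogen atoms. The reactant is an open chain with no ring, built on two directly bonded carbons, C3 and C8. C8 carries one hydrogen, an amino group and the oxygen O6, which bears a methyl group, and it is a stereocentre as drawn. C3 carries a methyl group and two hydroxy groups, one of them O2; it is no stereocentre as drawn. At the saddle point the reacting atoms C3, O2, C8 and O6 form a ring of four atoms. In the product `C[O:6][C@@:3](C)(O)[C@H:8](N)[OH:2]`, C3 bears the methoxy group through O6 and C8 bears a hydroxy group through O2. C3 now has four different substituents and is a stereocentre as drawn. Gas phase, electronic energies, barriers from the minimum at the reactant end of the path; the geometries come from B3LYP-D3(BJ)/def2-SVP. At B3LYP/def2-SVP this step's barrier is 77.9 kcal/mol, at B3LYP-D3(BJ)/def2-SVP 77.6 kcal/mol: a move by -0.3 kcal/mol. Of its class 127 steps are computed alike: for them that move has a median of -0.3 kcal/mol, and eight of ten lie between -0.6 kcal/mol and 0.0 kcal/mol: this step lies inside that span. In the median the class hardly moves, by -0.3 kcal/mol: what matters is the allowance; what carries over to a next step computed alike is the barrier at B3LYP/def2-SVP plus the class's median, with an allowance of 0.3 kcal/mol, as an estimate of the barrier at B3LYP-D3(BJ)/def2-SVP: eight of ten or more of the counted steps lay inside. Taken as it is, this step's barrier at B3LYP/def2-SVP misses the one at B3LYP-D3(BJ)/def2-SVP by 0.3 kcal/mol; the class's median added gives a sum of 77.6 kcal/mol, 0.0 kcal/mol away: within the allowance. This step is itself among the 127 steps counted.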